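Ethene meets a four-membered lactam ring that carries an exocyclic imine group and a hydroxyl group on the ring carbon between the imine carbon and the carbonyl carbon: `[CH2:4]=[CH2:3].[H]/N=[C:6]1/NC(=O)[CH:7]1[OH:5]>>[H]/N=[C:6](/NC(=O)[CH:7]=[O:5])[CH2:3][CH3:4]`. The product is an open chain in which an ethyl group sits on the imine carbon and an aldehyde group ends the acyl arm. C4-H5 and C3-C6 form; O5-H5 and C6-C7 break. The reacting atoms form a ring of six atoms at the transition state, and at the reactant end of the path the two partners lie side by side in one complex.

Reactant end of the path, transition state, product end: in that order, the Wiberg orders (IAO basis, at B3LYP-D3(BJ)/def2-SVP) of the bonds that change: C4-H5 0.03, 0.44, 0.96; C3-C6 0.00, 0.39, 0.99; O5-H5 0.81, 0.42, 0.00; C6-C7 0.90, 0.41, 0.00; C7-O5 1.03, 1.41, 1.92; C3-C4 1.99, 1.41, 1.01. C6-C7 is the ring bond between the imine carbon and the hydroxyl-bearing carbon, and C3-C6 joins one ethene carbon to that imine carbon; among the bonds that form or break the one furthest along at the transition state is C6-C7, which breaks, at 55% of its change in bond order; the one least far along is C3-C6, which forms, at 39%. The synchronicity at the transition state is 0.93: it is counted only over the bonds that form or break (C4-H5, C3-C6, O5-H5 and C6-C7), not over those that only change their order, and 1 would mean that all of them have gone through the same share of their change in bond order.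

Atom by atom, the IAO charge, at B3LYP-D3(BJ)/def2-SVP, in e at the reactant end of the path, the transition state, the product end: H5 0.34, 0.27, 0.14; O5 -0.50, -0.39, -0.36; C7 0.01, 0.08, 0.24; C6 0.23, 0.14, 0.27; C3 -0.28, -0.19, -0.27; C4 -0.27, -0.41, -0.38. C4 is the ethene carbon that receives the hydroxyl hydrogen H5 and ends as the methyl carbon of the ethyl group; among the named atoms C4 has become more negative by 0.14 e on the way to the transition state, more than any other. Of the whole shift in charge on the named atoms about half lies before the transition state. The Wiberg orders of an atom's own changing bonds, summed at the reactant end of the path, then at the transition state, then at the product end: C4 (C4-H5 and C3-C4): 2.02, 1.85, 1.97, with its lowest value at the transition state. For the ring opening with transfer of H5 onto the ethene carbon, the calculation gives a barrier of 59.8 kcal/mol in electronic energy above the separated molecules at ωB97M-V/def2-TZVP//B3LYP-D3(BJ)/def2-SVP in the gas phase.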